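When `N#C[c:6]1[cH:8][cH:2]o[cH:4]1` meets `[CH2:7]=[CH:5]C(=O)NC`, which bonds can form, and how do the rival paths compare?

Let us start with the ring in which the bonds change. It has six atoms: C2, C8, C6 and C4 from `N#C[c:6]1[cH:8][cH:2]o[cH:4]1`, and C5 and C7 from `CNC(=O)[CH:5]=[CH2:7]`. In `N#C[c:6]1[cH:8][cH:2]o[cH:4]1` the cyano group stands on C6, the oxygen joins C2 and C4, C4 is bonded to C6, and C2 is bonded to C8. In `[CH2:7]=[CH:5]C(=O)NC` the amide group stands on C5, and C7 is the methylene end.

Now look at the fork. C2 and C4 can pair with C5 and C7 in two ways. On the para paths, C2-C5 and C4-C7 form, as in `N#C[c:6]1[cH:8][cH:2]o[cH:4]1.CNC(=O)[CH:5]=[CH2:7]>>CNC(=O)[C@@H:5]1[C@@H:2]2O[C@@H:4]([C:6](C#N)=[CH:8]2)[CH2:7]1`. On the meta paths, C2-C7 and C4-C5 form, as in `N#C[c:6]1[cH:8][cH:2]o[cH:4]1.CNC(=O)[CH:5]=[CH2:7]>>CNC(=O)[C@@H:5]1[C@H:4]2O[C@H:2]([CH:8]=[C:6]2C#N)[CH2:7]1`. On every path C8-C6 rises to a double bond, while C2-C8, C6-C4 and C5-C7 each drop to a single bond. In every product the oxygen still joins C2 and C4, and the cyano group stays on C6.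

Each pairing comes as exo and as endo. That makes four paths: the exo para path to `CNC(=O)[C@H]1C[C@H]2O[C@@H]1C=C2C#N`, the endo para path to `CNC(=O)[C@@H]1C[C@H]2O[C@@H]1C=C2C#N`, the exo meta path to `CNC(=O)[C@@H]1C[C@H]2C=C(C#N)[C@@H]1O2`, and the endo meta path to `CNC(=O)[C@H]1C[C@H]2C=C(C#N)[C@@H]1O2`.

Three questions are open. How long is each new bond at its transition state? How high is each barrier? Can the calculation separate the paths?

Bond orders are Wiberg bond orders in the IAO basis and charges are IAO charges, at B3LYP-D3(BJ)/def2-SVP. Begin with the para pair, where the optimised structure has lengths of 2.37 Å for C2-C5 and 1.93 Å for C4-C7 at the transition state of the exo para path. Its endo partner shows lengths of 2.38 Å for C2-C5 and 1.93 Å for C4-C7 at the transition state of the endo para path. Now take the meta pair, with the new bonds at the other atoms. C2-C7 at the transition state of the exo meta path, 2.05 Å, is shorter than C4-C5, 2.18 Å. C2-C7 at the transition state of the endo meta path, 2.00 Å, is shorter than C4-C5, 2.24 Å.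

Next, the heights of these four structures. Energies are given in electronic energy at ωB97M-V/def2-TZVP//B3LYP-D3(BJ)/def2-SVP in the gas phase, unless something else is named, and a barrier is counted from the separated molecules. The para pair comes to a barrier on the exo para path of 19.9 kcal/mol in electronic energy above the separated molecules at ωB97M-V/def2-TZVP//B3LYP-D3(BJ)/def2-SVP in the gas phase. Its endo partner shows a barrier on the endo para path of 19.0 kcal/mol in electronic energy above the separated molecules at ωB97M-V/def2-TZVP//B3LYP-D3(BJ)/def2-SVP in the gas phase. The meta pair comes to a barrier on the exo meta path of 19.6 kcal/mol in electronic energy above the separated molecules at ωB97M-V/def2-TZVP//B3LYP-D3(BJ)/def2-SVP in the gas phase. The remaining path shows a barrier on the endo meta path of 18.2 kcal/mol in electronic energy above the separated molecules at ωB97M-V/def2-TZVP//B3LYP-D3(BJ)/def2-SVP in the gas phase.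

Can the two endo paths be told apart? The barrier in electronic energy above the separated molecules at ωB97M-V/def2-TZVP//B3LYP-D3(BJ)/def2-SVP in the gas phase of the endo para path and that of the endo meta path lie 0.8 kcal/mol apart, which counts as about the same. In the calculation, the endo meta path and the endo para path lie too close to name a winner.

What about exo and endo within each pair? For the para pair, the barrier in electronic energy above the separated molecules at ωB97M-V/def2-TZVP//B3LYP-D3(BJ)/def2-SVP in the gas phase on the exo para path, 19.9 kcal/mol, and that on the endo para path, 19.0 kcal/mol, are about the same. For the meta pair, the barrier in electronic energy above the separated molecules at ωB97M-V/def2-TZVP//B3LYP-D3(BJ)/def2-SVP in the gas phase on the endo meta path, 18.2 kcal/mol, is lower than that on the exo meta path, 19.6 kcal/mol.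

What marks out the geometries of the four saddle points? The transition state is central in all four paths. Within the para pair, at the transition state of the exo para path, C4-C7 is further along than C2-C5, and C4-C7 is further along than C2-C5 at the transition state of the endo para path.

One last question concerns the two sides of the reaction: how do the four products stand against the separate starting molecules? Here the calculation lists them in rising order of the reaction energy in electronic energy between the separate, relaxed molecules of the two sides at ωB97M-V/def2-TZVP//B3LYP-D3(BJ)/def2-SVP in the gas phase: the exo para path, -16.3 kcal/mol, and the exo meta path, -15.9 kcal/mol, and the endo meta path, -15.8 kcal/mol, and the endo para path, -15.5 kcal/mol, about the same.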